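Which groups sit on or next to the reacting atoms can be read from the drawing: `CCC(=O)[N-:4][N+:3](C)=[CH2:1].C[C:7]#[C:9]CO>>CCC(=O)[N:4]1[N:3](C)[CH2:1][C:7](C)=[C:9]1CO`. The step drawn here, read from left to right, is a 1,3-dipolar cycloaddition of an azomethine imine to an alkyne.

What does each molecule bring? The azomethine imine is a chain of three reacting atoms: C1, N3 and N4. C1 is a methylene end, doubly bonded to N3. N3 carries the positive charge and a methyl group. N4 carries the negative charge and a propanoyl group, whose carbonyl carbon is bonded directly to it. In the alkyne, C7 bears a methyl group and C9 bears a hydroxymethyl group.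

Which bonds change? C1-C7 forms, and N4-C9 forms. C1-N3 drops to a single bond. C7-C9, a triple bond in the alkyne, drops to a double bond.

What is new in the product? It has a five-membered ring of N4, N3, C1, C7 and C9, with both nitrogens neutral. The propanoyl group stays on N4.

Geometries from B3LYP-D3(BJ)/def2-SVP; on them electronic energies in the gas phase, barriers from the separated molecules. Between B3LYP-D3(BJ)/def2-SVP and ωB97M-V/def2-TZVP this step's barrier moves by +6.3 kcal/mol: from 5.4 kcal/mol to 11.7 kcal/mol. Among the 54 steps of its class computed alike the median move is +4.9 kcal/mol; between +4.2 kcal/mol and +6.0 kcal/mol lie eight of ten: this step lies over the upper end of that span. The barrier at ωB97M-V/def2-TZVP of a next step computed alike is estimated by its barrier at B3LYP-D3(BJ)/def2-SVP with the class's median added, give or take 1.1 kcal/mol: the sum lay that near in eight of ten or more of the steps counted. If nothing is added, this step's barrier at B3LYP-D3(BJ)/def2-SVP is 6.3 kcal/mol off the one at ωB97M-V/def2-TZVP; the class's median added gives a sum of 10.3 kcal/mol, 1.4 kcal/mol away: outside the allowance. The 54 steps counted do not include this step.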